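`O=C1CC[N+:6](=[CH2:7])[N-:3]1.C[CH:5]=[CH2:1]>>C[C@@H:5]1[N:3]2C(=O)CC[N:6]2[CH2:7][CH2:1]1`

`O=C1CC[N+:6](=[CH2:7])[N-:3]1.C[Se][CH:5]=[CH2:1]>>C[Se][C@H:5]1[N:3]2C(=O)CC[N:6]2[CH2:7][CH2:1]1`

Each of the two reactions drawn here, read from left to right, is a 1,3-dipolar cycloaddition of an azomethine imine to an alkene.

The single change between the two structures lies on the alkene: the methyl member carries a methyl group on C5, and the methylseleno member carries a methylseleno group, bound through selenium, on that atom. The azomethine imine is the same molecule in both reactions. Its ring is five-membered and holds two nitrogens, two methylene groups and a carbonyl group. N3 bears the formal negative charge and is bonded to the carbonyl carbon; N6 bears the formal positive charge and is doubly bonded to C7, a methylene carbon outside the ring. In each alkene, C1 is the terminal methylene carbon and C5 the carbon that bears the group. Two bonds form in each reaction: C7-C1 joins the two methylene carbons, and N3-C5 joins the charged nitrogen to the substituted alkene carbon. No bond breaks. C7-N6 drops to a single bond, and C1-C5 drops to a single bond. The varied group stands directly on C5, one end of the new bond N3-C5. Each product is a bicycle of two five-membered rings that share a nitrogen-nitrogen bond.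

The two barriers have the same kind of zero: the separated molecules; the kind of energy and the medium stay the same throughout: electronic energy, in the gas phase; the geometries come from B3LYP-D3(BJ)/def2-SVP for both levels; two barriers that lie 1.0 kcal/mol or less apart count as too close to call.

At M06-2X/def2-TZVP one finds a barrier of 9.0 kcal/mol for the methyl member and of 7.8 kcal/mol for the methylseleno member; the gap is 1.2 kcal/mol, and the lower barrier is the methylseleno member's.

For the methyl member the barrier at ωB97M-V/def2-TZVP is 8.3 kcal/mol, for the methylseleno member it is 6.9 kcal/mol; the methylseleno member's is the lower by 1.4 kcal/mol.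

The methyl member's barrier moves by -0.7 kcal/mol from M06-2X/def2-TZVP to ωB97M-V/def2-TZVP, the methylseleno member's by -0.9 kcal/mol: the gap (the methylseleno member's barrier less the methyl member's) goes from -1.2 kcal/mol to -1.4 kcal/mol and so moves by 0.2 kcal/mol.

Over 242 counted pairs, made of 267 reactions of this class, by size, the median move is 0.7 kcal/mol for a barrier and 0.2 kcal/mol for a gap, and eight gaps of ten move by 0.4 kcal/mol or less; where the gap is called at M06-2X/def2-TZVP, in 189 pairs, the order holds at ωB97M-V/def2-TZVP in 182, turns in none and is too close to call in 7; the class's count takes in this pair too.

If a further pair of this class is in question, the gap at ωB97M-V/def2-TZVP is estimated as the gap at M06-2X/def2-TZVP, plus or minus 0.4 kcal/mol in eight cases of ten; the barriers themselves move at least twice as far: 0.7 kcal/mol in the median against 0.2 kcal/mol; how true either level is lies outside these numbers.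

With 0.2 kcal/mol, the move of this pair's gap lies within the allowance of 0.4 kcal/mol; the order of the two holds, with the methylseleno member the lower at M06-2X/def2-TZVP as at ωB97M-V/def2-TZVP.

How often such an estimate holds was counted on some computed cases of the class; for further cases it may hold less often.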